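`C[N+:2](C)([CH2:1][CH3:4])[CH-:3]C#N`

One change only: the group on C3 is a cyano group in `[CH3:4][CH2:1][N+:2](C)(C)[CH-:3]C#N` and a 3-chlorophenyl group in `[CH3:4][CH2:1][N+:2](C)(C)[CH-:3][c:6]1cccc(Cl)c1`, attached through ring carbon C6. The rest of each reactant is the same ammonium centre, N2 with two methyl groups and an ethyl group, next to the negatively charged C3.

The step for the cyano member, as drawn: `C[N+:2](C)([CH2:1][CH3:4])[CH-:3]C#N>>[CH2:4]=[CH2:1].C[N:2](C)[CH2:3]C#N`. For the 3-chlorophenyl member: `C[N+:2](C)([CH2:1][CH3:4])[CH-:3][c:6]1cccc(Cl)c1>>[CH2:4]=[CH2:1].C[N:2](C)[CH2:3][c:6]1cccc(Cl)c1`.

Reading the drawings: H4 moves from C4 to C3. H4-C3 forms, H4-C4 breaks, C1-N2 breaks, and C4-C1 rises to a double bond. Ethene leaves, and the neutral amine stays behind. So the varied group sits directly on an atom that gains a bond, and that same atom is bonded to N2, which loses its bond to C1.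

Open questions for these notes. What does swapping the group do to the barrier? How far has each bond come at the transition state? What charge sits on the reacting carbons? Where does each step end?

Energies come next, with one convention throughout: barriers are counted from the reactant at its lowest located minimum; unless something else is named they are given in electronic energy, in the gas phase, at ωB97M-V/def2-TZVP//B3LYP-D3(BJ)/def2-SVP. For the swap itself, going from the cyano member to the 3-chlorophenyl member lowers the barrier in electronic energy above the reactant at its lowest located minimum at ωB97M-V/def2-TZVP//B3LYP-D3(BJ)/def2-SVP in the gas phase by 6.4 kcal/mol, from 26.0 kcal/mol to 19.6 kcal/mol.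

Now the transition states, where charges are IAO charges and bond orders are Wiberg bond orders in the IAO basis, at B3LYP-D3(BJ)/def2-SVP. On position along the path, the transition state is central in both members.

Start at C3, where the group sits, with the transfer of H4: H4-C4 and H4-C3 are about equally far along at the transition state of the cyano member, and at the transition state of the 3-chlorophenyl member, H4-C4 and H4-C3 are about equally far along.

Then the bond on the far side of N2, C1-N2, for the cyano member: at the transition state of the cyano member, C1-N2 is further along than H4-C3, and at the transition state of the cyano member, H4-C4 is less advanced than C1-N2.

Same question for the other member: at the transition state of the 3-chlorophenyl member, H4-C3 is less advanced than C1-N2, and at the transition state of the 3-chlorophenyl member, C1-N2 is further along than H4-C4.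

Setting the two members side by side, the two members are about the same in the share of its change in bond order that H4-C3 has made, the share of its change in bond order that H4-C4 has made, the share of its change in bond order that C1-N2 has made, the charge on H4, the charge on C4 and the charge on N2, all at the transition state.

Two charges remain to look at. On the carbon that carries the varied group, the charge on C3 at the transition state of the cyano member, -0.25 e, is more negative than that at the transition state of the 3-chlorophenyl member, -0.19 e. On the carbon leaving N2, the charge on C1 at the transition state of the 3-chlorophenyl member, -0.28 e, is more negative than that at the transition state of the cyano member, -0.25 e.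

Next, the far end of the step, with ethene and the amine apart: the reaction energy in electronic energy between the separate, relaxed molecules of the two sides at ωB97M-V/def2-TZVP//B3LYP-D3(BJ)/def2-SVP in the gas phase for the cyano member, -14.8 kcal/mol, is higher than that for the 3-chlorophenyl member, -26.9 kcal/mol.

Last item, the pair of barriers from the method behind the geometries: the barrier in electronic energy above the reactant at its lowest located minimum at B3LYP-D3(BJ)/def2-SVP in the gas phase for the 3-chlorophenyl member, 9.8 kcal/mol, is lower than that for the cyano member, 15.5 kcal/mol.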